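`C=CC[N+:4](=[CH2:3])[O-:7].C/[CH:8]=[CH:2]/C=O>>C=CC[N:4]1[CH2:3][C@@H:8](C)[C@H:2](C=O)[O:7]1`

`C1CC1[N+:4](=[CH2:3])[O-:7].C/[CH:8]=[CH:2]/C=O>>C[C@H:8]1[CH2:3][N:4](C2CC2)[O:7][C@@H:2]1C=O`

The two reactions drawn here belong to one class: read from left to right, each is a 1,3-dipolar cycloaddition of a nitrone to an alkene.

In both reactions the alkene is the same: an aldehyde with a trans double bond between C8 and C2, a methyl group on C8 and the formyl group on C2. The reacting part of the nitrone is the same too: a methylene carbon, C3, doubly bonded to the positively charged N4, which also carries the negatively charged oxygen O7. C3-C8 forms and O7-C2 forms, so the three atoms C3, N4 and O7 close onto the two alkene carbons. C3-N4 drops to a single bond, C8-C2 drops to a single bond, and the product is drawn with neutral N4 and O7. Nothing leaves. The one group that is changed sits on N4, the middle atom of the nitrone, directly next to C3 and O7, the two atoms that gain new bonds. The allyl member has an allyl group there, a three-carbon chain joined through its methylene, with its own double bond at the other end, untouched as drawn. The cyclopropyl member has a three-membered carbon ring, joined through one ring carbon and intact in the product. Each product is a five-membered ring of N4, C3, C8, C2 and O7, with the methyl group on C8, the formyl group on C2 and the member's own group on N4.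

The two barriers have one kind of zero: the separated molecules; the numbers compared are electronic energies at B3LYP-D3(BJ)/def2-SVP; one set of geometries, from the gas phase, serves both media; which barrier is the lower is said only for gaps over 1.0 kcal/mol.

For the allyl member the barrier in the gas phase is 2.1 kcal/mol, for the cyclopropyl member it is 6.5 kcal/mol: the two lie 4.4 kcal/mol apart, and the allyl member has the lower barrier.

The allyl member comes to a barrier of 6.1 kcal/mol in a conductor-like polarizable continuum model of acetonitrile, the cyclopropyl member to one of 8.8 kcal/mol, a gap of 2.7 kcal/mol with the allyl member as the lower.

The barriers move by +4.0 kcal/mol for the allyl member and by +2.3 kcal/mol for the cyclopropyl member between the gas phase and the conductor-like model of acetonitrile; the gap, the cyclopropyl member's barrier less the allyl member's, goes from +4.4 kcal/mol to +2.7 kcal/mol: a move of 1.7 kcal/mol.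

With 161 pairs of 208 reactions of this class counted, 2.9 kcal/mol is the median size of a barrier's move and 0.4 kcal/mol that of a gap's; eight of ten gaps move by 1.0 kcal/mol or less; counted over the 97 pairs whose gap is called in the gas phase: the same order in the conductor-like model of acetonitrile in 78, the other order in 2, too close to call in 17; the count holds this pair too.

For a further pair of this class, the gap in the gas phase stands for the gap in the conductor-like model of acetonitrile, give or take 1.0 kcal/mol in eight cases of ten; against a gap's 0.4 kcal/mol, a barrier's own median move is 2.9 kcal/mol: twice as much or more; what is counted is how the change of medium carries through a pair, not the error of the continuum model.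

Here the gap moves by 1.7 kcal/mol and so lies beyond the 1.0 kcal/mol that eight of ten keep; and the order stands: the lower barrier is the allyl member's in the gas phase and in the conductor-like model of acetonitrile.

How often such an estimate holds was counted on some computed cases of the class; for further cases it may hold less often.

Each member's transition state is the endo one; the exo paths are not compared here. With the geometries unchanged, a better level, ωB97M-V/def2-TZVP, gives gas-phase barriers of 9.5 kcal/mol for the allyl member and 13.1 kcal/mol for the cyclopropyl member.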